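`COC(=O)[C:8]([C:4](C)=[CH2:7])=[CH2:1].[CH2:5]=[O:2]>>COC(=O)[C:8]1=[C:4](C)[CH2:7][O:2][CH2:5][CH2:1]1`

`CO[C:8]([C:4](C)=[CH2:7])=[CH2:1].[CH2:5]=[O:2]>>CO[C:8]1=[C:4](C)[CH2:7][O:2][CH2:5][CH2:1]1`

The two reactions drawn here belong to one class: read from left to right, each is a hetero-Diels-Alder reaction of a diene with a heterodienophile.

The single change between the two structures is the group on C8: a methoxycarbonyl group in the methoxycarbonyl member, a methoxy group in the methoxy member. Every other atom is drawn alike in both reactions. The diene is a chain of four carbons, C1, C8, C4 and C7, with double bonds C1-C8 and C4-C7 and a methyl group on C4; C1 and C7 are its methylene ends. The partner is formaldehyde, with its carbon C5 doubly bonded to its oxygen O2. Two bonds form: C1-C5 joins one methylene end to the carbon of formaldehyde, and C7-O2 joins the other methylene end to its oxygen. C1-C8, C4-C7 and C5-O2 each drop to a single bond, and C8-C4 rises to a double bond. No connection between atoms is lost in either reaction. C8 is an inner carbon of the diene and takes part in neither new bond; it stands next to C1, one end of the new bond C1-C5. The products are dihydropyrans, six-membered rings of five carbons and one oxygen, with the ring atoms C5, C1, C8, C4, C7 and O2 in sequence; C8 keeps its group in both.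

The two barriers have the same kind of zero: the separated molecules; all barriers here are electronic energies from one level, B3LYP-D3(BJ)/def2-SVP; no structure is optimised anew in the solvent model: the geometries are the gas-phase ones; at 1.0 kcal/mol or less a gap counts as too close to call. In the gas phase, the methoxycarbonyl member has a barrier of 15.7 kcal/mol and the methoxy member one of 15.3 kcal/mol; the gap, 0.4 kcal/mol, is too close to call. In a conductor-like polarizable continuum model of acetonitrile one finds a barrier of 16.2 kcal/mol for the methoxycarbonyl member and of 13.9 kcal/mol for the methoxy member, a gap of 2.3 kcal/mol with the methoxy member as the lower. The barriers move by +0.5 kcal/mol for the methoxycarbonyl member and by -1.4 kcal/mol for the methoxy member between the gas phase and the conductor-like model of acetonitrile; the methoxy member's barrier less the methoxycarbonyl member's makes a gap of -0.4 kcal/mol before the change and of -2.3 kcal/mol after, a move of 1.9 kcal/mol. Across 501 counted pairs of 513 reactions in this class, 0.9 kcal/mol is the median size of a barrier's move and 0.6 kcal/mol that of a gap's; eight of ten gaps move by 1.3 kcal/mol or less; where the gap is called in the gas phase, in 350 pairs, the order holds in the conductor-like model of acetonitrile in 322, turns in none and is too close to call in 28; the count takes in this pair too. As for a further pair of this class, the estimate of the gap in the conductor-like model of acetonitrile is the gap in the gas phase, to within 1.3 kcal/mol in eight cases of ten; the barriers themselves move somewhat further: 0.9 kcal/mol in the median against 0.6 kcal/mol, less than twice as far; how true the continuum model is lies outside these numbers. This pair's gap moves by 1.9 kcal/mol, beyond the allowance of 1.3 kcal/mol; too close to call in the gas phase, the pair's order is called in the conductor-like model of acetonitrile: the methoxy member has the lower barrier.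

How often such an estimate holds was counted on some computed cases of the class; for further cases it may hold less often.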